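I start from the step as drawn: `C[CH2:6][N:7]=[O:4].N/[N:5]=[CH:1]\N>>C[CH2:6][C@H:1](N)[N:5](N)[N:7]=[O:4]`. Bonds to make: C6-C1 and N7-N5. Bond to break: C6-N7. C1-N5 drops to a single bond. Two bonds form and one breaks in the same step.

Now I read the atoms. C6 is the methylene carbon of the ethyl group, and it is bonded to N7. C1 carries one amino group, and N5 carries another. In the product C6 is bonded to C1. The ethyl group has moved from N7 to C1. N5 ends with three single bonds: to C1, to its amino group and to N7.

Next I fix the structures. The saddle point and the minima on both sides were optimised at B3LYP-D3(BJ)/def2-SVP. At that saddle point four of the five labelled atoms form a ring, and N7-O4, a bond that changes only in its computed order, lies outside it. Every other level is a single point on those structures.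

I have three open questions. How high is the barrier? What does the dispersion term do to it? How far from the geometry's own level does each other level stand?

I need an energy now. What follows is electronic energy at B3LYP-D3(BJ)/def2-SVP in the gas phase wherever nothing else is named, with each barrier counted from the separated molecules. For this step the calculation finds a 43.5 kcal/mol barrier in electronic energy above the separated molecules at B3LYP-D3(BJ)/def2-SVP in the gas phase.

I take the dispersion term away. That leaves a 50.4 kcal/mol barrier in electronic energy above the separated molecules at B3LYP/def2-SVP//B3LYP-D3(BJ)/def2-SVP in the gas phase. At B3LYP-D3(BJ)/def2-SVP, in electronic energy, the D3(BJ) dispersion term lowers the barrier, counted from the separated molecules, by 6.9 kcal/mol.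

I move on to the next level. Here the calculation has a 57.2 kcal/mol barrier in electronic energy above the separated molecules at M06-2X/def2-TZVP//B3LYP-D3(BJ)/def2-SVP in the gas phase. In electronic energy in the gas phase, the change from B3LYP-D3(BJ)/def2-SVP to M06-2X/def2-TZVP//B3LYP-D3(BJ)/def2-SVP raises the barrier, counted from the separated molecules, by 13.7 kcal/mol.

One level remains. It comes out with a 56.6 kcal/mol barrier in electronic energy above the separated molecules at ωB97M-V/def2-TZVP//B3LYP-D3(BJ)/def2-SVP in the gas phase. In electronic energy in the gas phase, the change from B3LYP-D3(BJ)/def2-SVP to ωB97M-V/def2-TZVP//B3LYP-D3(BJ)/def2-SVP raises the barrier, counted from the separated molecules, by 13.1 kcal/mol.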